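`[Pd+:4](<-[OH:5][B-:1](O)([c:6]1ccc(F)cc1)O)([c:2]1c(cc(N2CC(C2)n2c3ccccc3[nH]c2=O)nn1)NCC)<-[P:3](C)(C(C)(C)C)C(C)(C)C`

We begin with the two aryl groups. A pyridazine ring sits on Pd4 through C2, with an ethylamino group on the neighbouring ring carbon and, further round the ring, an azetidine that carries a benzimidazolone on its far carbon, while a para-fluorophenyl ring sits on B1 through C6: `[Pd+:4](<-[OH:5][B-:1](O)([c:6]1ccc(F)cc1)O)([c:2]1c(cc(N2CC(C2)n2c3ccccc3[nH]c2=O)nn1)NCC)<-[P:3](C)(C(C)(C)C)C(C)(C)C>>[Pd:4](<-[OH:5][B:1](O)O)([c:2]1c(cc(nn1)N1CC(C1)n1c2ccccc2[nH]c1=O)NCC)([c:6]1ccc(cc1)F)<-[P:3](C(C)(C)C)(C)C(C)(C)C`.

The drawing shows a transmetalation from boron to palladium.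

Let us fill in the rest of the metal's surroundings. The phosphine is di-tert-butylmethylphosphine, bound through P3.

Energies and structures were obtained with OrbMol v2 (a neural network potential).

The oxygen O5 gives its electrons to Pd4 and is also bonded to B1, which holds two hydroxyl groups besides, giving four groups on boron in the starting drawing. At the start C6 is bound to B1 and already reaches the fourth site on Pd4. The fluorophenyl ring is the traveller, and the pyridazine ring stays on Pd4 throughout. The bond Pd4-C6 is completed, and C6-B1 is lost. In the end drawing B1 holds three oxygens and nothing else, Pd4 holds both aryl groups, and O5 still links the two centres.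

The drawing leaves several things open. How far along is the transfer at the top? Which atoms stand across from which on Pd4 at that point? What happens to the link through O5 and to the phosphine? How does the shape at B1 change? How tall is the climb, and where does the finish lie against the outset?

We follow the moving carbon before anything else. At the top Pd4-C6 reads 2.13 Å; it is 2.35 Å at the outset and 2.04 Å at the finish. C6-B1 is 1.65 Å at the outset and 2.05 Å at the top. The angle C6-Pd4-O5 passes from 66° through 76° at the top to 89°.

Now we turn to the atoms that stay on the metal. At the top the four atoms on Pd4 pair off, C6 across from P3 and O5 across from C2. At the outset Pd4-O5 is 2.16 Å, at the top 2.19 Å. Pd4-P3 passes from 2.27 Å through 2.32 Å at the top to 2.40 Å.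

Boron comes next, with its oxygens. B1-O5 passes from 1.56 Å at the outset to 1.47 Å at the top and to 1.40 Å at the finish. At the top the total of the angles between the oxygens at B1 comes to 345°; it is 329° at the outset and 360° at the finish.

Before we write energies on the board, we note where they come from. The potential was fitted to ωB97M-V in def2-TZVPD. We also fix our zero and our convention.

The measure is gas-phase electronic energy, from the starting minimum.

On that scale, the path from the bridged complex to the diaryl complex climbs a 13.0 kcal/mol barrier.

The path was followed from a single starting conformer.

End minus start comes to -0.6 kcal/mol, and the two count as level.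

This is a single step of the cycle, from a complex treated as already formed.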